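The reaction as drawn is `CC/[CH:5]=[CH:7]/[CH+][C:2](c1ccccc1)=[CH2:1]>>CC[C@H:5]1[CH2:1][C+:2](c2ccccc2)C=[CH:7]1`. As drawn, from left to right, this step is a 4 pi electrocyclic ring closure of a pentadienyl cation. The one bond that has to be made is C1-C5, and it forms between the two ends of the chain. What has to be given up is the pi bond in each of two double bonds: C1-C2 drops to a single bond, and C7-C5 drops to a single bond. The reactant is an open chain of five carbons, read from one end as C1, C2, an unlabelled carbon, C7 and C5. C1 is a bare methylene end, with two hydrogens and no other group. C2 carries a phenyl group. The unlabelled carbon in the middle bears one hydrogen and, as drawn, the formal positive charge. C7 bears one hydrogen. C5, at the other end, bears one hydrogen and an ethyl group. The new bond therefore joins an unsubstituted end to an end with an ethyl group on it. Every carbon keeps the hydrogens it started with, and the phenyl ring and the ethyl group are drawn unchanged on both sides. The product has a new five-membered carbon ring, closed by C1-C5. C1 is now a ring methylene, and C5 is a ring carbon holding its hydrogen and the ethyl group, a stereocentre drawn as one of its two mirror forms. C2 holds the phenyl group and now bears the formal positive charge, and a new double bond stands between C7 and the unlabelled carbon. Gas phase, electronic energies, barriers from the reactant at its lowest located minimum; the geometries come from B3LYP-D3(BJ)/def2-SVP. The barrier of this step: 7.9 kcal/mol at B3LYP-D3(BJ)/def2-SVP; 8.2 kcal/mol at B3LYP-D3(BJ)/def2-TZVP; the move, +0.3 kcal/mol. The class's own record, 188 steps computed alike: a median move of 0.0 kcal/mol, eight of ten from -0.8 kcal/mol to +0.4 kcal/mol: this step lies inside that span. Between B3LYP-D3(BJ)/def2-SVP and B3LYP-D3(BJ)/def2-TZVP the class's median move is small, 0.0 kcal/mol: on a next step of this class computed alike it is the allowance that counts: 0.8 kcal/mol around the barrier at B3LYP-D3(BJ)/def2-SVP with the median added, as in eight of ten or more of these steps. For this step the sum is 7.9 kcal/mol and the barrier at B3LYP-D3(BJ)/def2-TZVP 8.2 kcal/mol: 0.3 kcal/mol apart, within the allowance; with nothing added the two barriers lie 0.3 kcal/mol apart; this step is one of the 188 steps counted.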